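In `c1ccc(C[C:1]2=[CH:2][CH2:9][S:8][CH:6]=[CH:5]2)cc1>>c1ccc(C/[C:1](=[CH:5]/[CH:6]=[S:8])[CH:2]=[CH2:9])cc1`, one bond has to break, S8-C9, and no atoms that start apart have to be joined. The reactant carries a six-membered ring of C1, C2, C9, S8, C6 and C5, with the benzyl group on C1 and the sulfur bonded to C9 and C6. Once S8-C9 is gone, an open chain runs from C9 through C2, C1, C5 and C6 to S8, and the drawing rearranges its double bonds: S8-C6, C9-C2 and C1-C5 each rises to a double bond, while C2-C1 and C5-C6 each drops to a single bond. As drawn, from left to right, this step is a six-electron ring opening of a 2H-thiopyran, in which the bond from sulfur to the saturated ring carbon breaks, to an open-chain thiocarbonyl compound with a cis middle double bond.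

The saddle point and the minima on both sides of it were optimised at B3LYP-D3(BJ)/def2-SVP in the gas phase, and B3LYP-D3(BJ)/6-31G(d) and ωB97X-D/def2-SVP are single points on those structures. How high is the saddle point above the ring, and how far does that figure depend on the level? Where does the open chain lie relative to the ring at each level? In what follows, energies are given in electronic energy at B3LYP-D3(BJ)/def2-SVP in the gas phase and a barrier is counted from the reactant at its lowest located minimum, unless something else is named.

Changing the basis set alone comes first: with B3LYP-D3(BJ)/def2-SVP as the reference, B3LYP-D3(BJ)/6-31G(d)//B3LYP-D3(BJ)/def2-SVP moves the barrier, counted from the reactant at its lowest located minimum, by no more than 0.8 kcal/mol, in electronic energy in the gas phase: the two values count as about the same. Changing the functional alone comes next: with B3LYP-D3(BJ)/def2-SVP as the reference, ωB97X-D/def2-SVP//B3LYP-D3(BJ)/def2-SVP gives a barrier, counted from the reactant at its lowest located minimum, that is 6.2 kcal/mol higher, in electronic energy in the gas phase. What remains is the height of the barrier at each level. With the saddle point and the minima on both sides kept as optimised at B3LYP-D3(BJ)/def2-SVP, the barrier in electronic energy above the reactant at its lowest located minimum in the gas phase comes to 24.4 kcal/mol at B3LYP-D3(BJ)/def2-SVP, 23.6 kcal/mol at B3LYP-D3(BJ)/6-31G(d) and 30.6 kcal/mol at ωB97X-D/def2-SVP.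

The ring and the open chain have an energy gap of their own. For this pair, the geometry's own level gives a 14.0 kcal/mol reaction energy between the reactant and the product, each at its lowest located minimum, in electronic energy at B3LYP-D3(BJ)/def2-SVP in the gas phase. Changing the basis set alone gives a 12.5 kcal/mol reaction energy between the reactant and the product, each at its lowest located minimum, in electronic energy at B3LYP-D3(BJ)/6-31G(d)//B3LYP-D3(BJ)/def2-SVP in the gas phase. Changing the functional alone gives an 18.2 kcal/mol reaction energy between the reactant and the product, each at its lowest located minimum, in electronic energy at ωB97X-D/def2-SVP//B3LYP-D3(BJ)/def2-SVP in the gas phase.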